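`CC(=O)OC[C@:8]1(C(F)(F)F)[CH2:1][C:6](=O)[O:5]1>>CC(=O)OC[C:8](C(F)(F)F)=[O:5].O=[C:6]=[CH2:1]`

`O=[N+]([O-])c1cccc([C@:8]2(C(F)(F)F)[CH2:1][C:6](=O)[O:5]2)c1>>O=[C:6]=[CH2:1].O=[N+]([O-])c1cccc([C:8](C(F)(F)F)=[O:5])c1`

The two reactions drawn here belong to one class: read from left to right, each is a [2+2] cycloreversion of a beta-lactone to a ketene and a carbonyl compound.

The single change between the two structures is the group on C8: an acetoxymethyl group in the acetoxymethyl member, a 3-nitrophenyl group in the 3-nitrophenyl member. The acetoxymethyl group is joined to C8 through a methylene carbon that bears the oxygen of an acetate ester. The 3-nitrophenyl group is joined to C8 through a ring carbon, with the nitro group meta to that carbon.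

Each reactant is a beta-lactone, a four-membered ring of three carbons and one oxygen. C8 is bonded to the methylene carbon C1 and to the ring oxygen O5, and the carbonyl carbon C6 stands between C1 and O5. C8 bears a trifluoromethyl group in both members as well.

In both reactions two bonds of the ring break: C1-C8 and O5-C6. C1-C6 rises to a double bond, and C8-O5 rises to a double bond. The varied group sits directly on a reacting atom, C8, which gives up its bond to C1 and stays bonded to that group throughout.

The products are ketene, made up of C1, C6 and the carbonyl oxygen on C6, and a trifluoromethyl ketone with C8 as its carbonyl carbon and O5 as its carbonyl oxygen. That ketone carries the acetoxymethyl group in the acetoxymethyl member and the 3-nitrophenyl group in the 3-nitrophenyl member.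

The two barriers have the same kind of zero: the reactant at its lowest located minimum; each structure is optimised at B3LYP-D3(BJ)/def2-SVP, and the harmonic frequencies are computed on it at the same level; all barriers here come from one level, B3LYP-D3(BJ)/def2-SVP, in the gas phase; a gap is called only where it is larger than 1.0 kcal/mol; the zero-point-corrected energy is the electronic energy plus the zero-point energy of the harmonic vibrations.

The barriers in electronic energy are 54.5 kcal/mol for the acetoxymethyl member and 53.0 kcal/mol for the 3-nitrophenyl member: the two lie 1.5 kcal/mol apart, and the 3-nitrophenyl member has the lower barrier.

In the zero-point-corrected energy the barrier is 51.4 kcal/mol for the acetoxymethyl member and 50.1 kcal/mol for the 3-nitrophenyl member: the two lie 1.3 kcal/mol apart, and the 3-nitrophenyl member has the lower barrier.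

From electronic energy to the zero-point-corrected energy the acetoxymethyl member's barrier moves by -3.1 kcal/mol and the 3-nitrophenyl member's by -2.9 kcal/mol; with its sign, as the 3-nitrophenyl member's barrier less the acetoxymethyl member's, the gap reads -1.5 kcal/mol and then -1.3 kcal/mol: a move of 0.2 kcal/mol.

With 170 pairs of 138 reactions of this class counted, a single barrier moves by a median of 3.0 kcal/mol, the gap of a pair by a median of 0.2 kcal/mol, signs left aside; eight of ten gaps stay within 0.5 kcal/mol; the order that is called in electronic energy, in 129 pairs, stands in the zero-point-corrected energy in 124, is turned round in none and is too close to call in 5; the count takes in this pair too.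

When a further pair of the class is taken up, the gap in electronic energy carries over to the zero-point-corrected energy as it is, within 0.5 kcal/mol in eight cases of ten; against a gap's 0.2 kcal/mol, a barrier's own median move is 3.0 kcal/mol: twice as much or more; these numbers leave aside how near the harmonic treatment comes to the truth.

Worked on this pair: a move of 0.2 kcal/mol, within the allowance of 0.5 kcal/mol; the pair's order holds: the 3-nitrophenyl member has the lower barrier in electronic energy and in the zero-point-corrected energy.

How often such an estimate holds was counted on some computed cases of the class; for further cases it may hold less often.

Outside that comparison, on the same geometries, the more reliable ωB97M-V/def2-TZVP gives electronic barriers of 54.3 kcal/mol for the acetoxymethyl member and 57.4 kcal/mol for the 3-nitrophenyl member. By those values the acetoxymethyl member has the lower barrier, the reverse of the order found above. With zero-point energy, by the same corrections as above, they become 51.2 kcal/mol for the acetoxymethyl member and 54.5 kcal/mol for the 3-nitrophenyl member, so there the acetoxymethyl member has the lower barrier, the reverse of the order found above.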